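`CC(N[CH:9]=O)C(C)[NH2:8]>>CC1N[C:9](=O)[NH:8]C1C.[H][H]` Which has come furthest at the transition state: the bond between the formyl carbon and its hydrogen, the bond between the free amine's nitrogen and one of its hydrogens, the new carbon-nitrogen bond or the new bond between the two hydrogens?

The reactant `CC(N[CH:9]=O)C(C)[NH2:8]` is a butane chain with a formamide group on one inner carbon and a primary amine on the next. The products are the cyclic urea `CC1N[C:9](=O)[NH:8]C1C`, a five-membered ring, and dihydrogen `[H][H]`. N8-C9 and H8-H9 form; C9-H9 and N8-H8 break.

In the calculation, where the path ends, the product molecules lie side by side in one complex.

The Wiberg bond orders (IAO basis, at B3LYP-D3(BJ)/def2-SVP) of the bonds that change, each at the reactant end of the path, at the transition state and at the product end: H8-H9 0.00, 0.26, 0.99; N8-C9 0.00, 0.72, 1.10; C9-H9 0.89, 0.29, 0.00; N8-H8 0.93, 0.57, 0.01.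

C9-H9 is the formyl group's carbon-hydrogen bond and H8-H9 is the bond of the departing dihydrogen, and among the bonds that form or break the one furthest along at the transition state is C9-H9, which breaks, at 67% of its change in bond order; the one least far along is H8-H9, which forms, at 26%.

The synchronicity at the transition state is 0.77: it is counted over the bonds that form or break (H8-H9, N8-C9, C9-H9 and N8-H8), and 1 would mean that all of them have gone through the same share of their change in bond order.

Again reactant end, transition state, product end of the path: the named atoms' IAO charges, at B3LYP-D3(BJ)/def2-SVP, in e: H9 0.08, -0.38, -0.02; C9 0.31, 0.48, 0.49; N8 -0.56, -0.34, -0.38; H8 0.23, 0.24, 0.01.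

H9 is the hydrogen on the formyl carbon, next to the carbonyl oxygen, and at the transition state H9 is more negative than at the reactant end of the path, by 0.46 e, and than at the product end, by 0.36 e.

N8 is the nitrogen of the primary amine, which becomes the second ring nitrogen of the urea, and on the way to the transition state N8 has become more positive by 0.22 e: the largest such shift among the named atoms.

Reactant end of the path, transition state, product end: in that order, the sum of the Wiberg orders of the changing bonds that end at one atom: H9 (H8-H9 and C9-H9): 0.89, 0.55, 0.99, the transition state's the lowest of the three; N8 (N8-C9 and N8-H8): 0.93, 1.29, 1.11, the transition state's the highest of the three.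

Lowest at the transition state, by 0.10 or more against both ends, in 95, neither lowest nor highest by that much in 5, highest in 0: that is how the sum of the orders of an atom's changing bonds stands in every 100 named atoms, in the steps computed for this set as this one was, that have two or more such bonds and are more negative at the transition state than at either end of the path; H9 is among the 95 with the lowest sum at the transition state.

For the four-membered ring of reacting atoms C9, H9, H8 and N8 the calculation finds a 73.7 kcal/mol barrier in electronic energy above the minimum at the reactant end of the path at ωB97M-V/def2-TZVP//B3LYP-D3(BJ)/def2-SVP in the gas phase.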